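What can be trusted about this step before any number is on the table? Only what the drawing shows, so begin there, at the reactant end of the path, with every bond as drawn: `N[C:1](N)([OH:2])[CH2:9][O:7]O>>N[C:1](N)([O:7]O)[CH2:9][OH:2]`. On the left, C1 carries two amino groups, the hydroxyl oxygen O2 and the methylene carbon C9, and C9 in turn carries O7, the inner oxygen of a hydroperoxy group. On the right, C1 still has its two amino groups and C9, but O7 now stands on C1 and O2 on C9. The hydroxyl and hydroperoxy groups have traded carbons. Read off the two drawings, C1-O2 and C9-O7 must break, while C1-O7 and C9-O2 must form. That makes two bonds broken and two made, all four between carbon and oxygen. The drawings say nothing on how this comes about. The calculation adds one structural fact: at the transition state the reacting atoms C1, O2, C9 and O7 form a ring of four atoms.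

A careful reader has three things to ask of this step. How high does the path climb? Where on the path does the transition state lie? And do the four bonds change together, or one after the other? Each of these needs a number, and each number needs its terms. The level is B3LYP-D3(BJ)/def2-SVP in the gas phase and the energies are given in electronic energy, unless something else is named; a barrier is counted from the minimum at the reactant end of the path. Bond orders are Wiberg bond orders in the IAO basis and charges are IAO charges.

Now to the molecule itself. What do the four carbon-oxygen distances look like near the start of the stretch of the path in which the bonds change? 2% into the stretch of the path in which the bonds change, the electronic energy at B3LYP-D3(BJ)/def2-SVP in the gas phase stands at 16.9 kcal/mol above the minimum at the reactant end of the path; C1-O7 is 2.51 Å long (bond order 0.03), C9-O2 is 2.27 Å long (0.04), C1-O2 is 1.64 Å long (0.73), C9-O7 is 1.41 Å long (0.95).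

The next thing to ask for is the top of the climb: where on the path does it stand? The transition state comes at 37% of the stretch of the path in which the bonds change. A percentage of the path is one measure, and a sceptic wants a second one. Judged by how far the bond changes have come, the transition state is central. What do the same four distances and their bond orders look like at that summit? 37% into the stretch of the path in which the bonds change, the electronic energy at B3LYP-D3(BJ)/def2-SVP in the gas phase stands at 57.3 kcal/mol above the minimum at the reactant end of the path; C1-O7 is 2.39 Å long (bond order 0.06), C9-O2 is 1.87 Å long (0.45), C1-O2 is 2.18 Å long (0.16), C9-O7 is 1.87 Å long (0.44).

How high is the summit, and what does a second level of theory make of it? The climb here is a barrier in electronic energy above the minimum at the reactant end of the path at B3LYP-D3(BJ)/def2-SVP in the gas phase that comes to 57.3 kcal/mol. Beside it stands a barrier in electronic energy above the minimum at the reactant end of the path at ωB97M-V/def2-TZVP//B3LYP-D3(BJ)/def2-SVP in the gas phase that comes to 60.3 kcal/mol.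

That leaves the sequence of the bond changes. Is there one run to follow, or several stages to reckon with? The path runs in one stage. Inside that run, take C1-O7 as the reference and set each of the other bonds against it. Along the path C1-O2 changes before C1-O7. Along the path C9-O7 changes before C1-O7, and along the path C1-O7 lags behind C9-O2. Two marks put figures on the first of these comparisons: C1-O2 reaches half of its change at 19% of the stretch of the path in which the bonds change, and C1-O7 reaches half of its change at 79% of that stretch.

One place is left to inspect, close to the end of the stretch, and the same four distances are what to read there. 99% into the stretch of the path in which the bonds change, the electronic energy at B3LYP-D3(BJ)/def2-SVP in the gas phase stands at 7.6 kcal/mol above the minimum at the reactant end of the path; C1-O7 is 1.63 Å long (bond order 0.69), C9-O2 is 1.40 Å long (0.99), C1-O2 is 2.49 Å long (0.04), C9-O7 is 2.38 Å long (0.03). The point at 99% of that stretch is not the path's end: its energy stands 9.9 kcal/mol above the minimum at the product end of the path. The step as a whole has a reaction energy of -2.3 kcal/mol in electronic energy between the minima at the two ends of the path at B3LYP-D3(BJ)/def2-SVP in the gas phase.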